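`CO[CH2:8][CH2:6][O:4][C:7](SC)=[S:5]>>CO[CH:8]=[CH2:6].CS[C:7](=[O:4])[SH:5]`

`CS[C:7](=[S:5])[O:4][C@H:6]1CCC[CH2:8]1>>CS[C:7]([SH:5])=[O:4].C1C[CH:6]=[CH:8]C1`

Read from left to right, both reactions drawn here are of one class: each is a Chugaev elimination.

Same in both: the reactant is a methyl xanthate. O4 is bonded to C7, and C7 carries a double bond to S5 and a methylthio group. The alkyl group on O4 holds H8 on C8, the carbon next to C6. The bond changes are shared too: H8-S5 forms, H8-C8 breaks and C6-O4 breaks. C8-C6 rises to a double bond, O4-C7 rises to a double bond, and C7-S5 drops to a single bond. At the transition state the reacting atoms H8, S5, C7, O4, C6 and C8 form a ring of six atoms.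

The one change is the group on O4, and it contains C6 and C8. In the 2-methoxyethyl member it is an open chain: C6 is a methylene bonded to O4, and the methoxy oxygen sits directly on C8, a reacting carbon. In the cyclopentyl member C6 and C8 are neighbours in a five-membered carbon ring, and the other three ring carbons lie further off.

One product is common to both: C7 is double-bonded to O4 and keeps its methylthio group, with the former H8 now on S5. The alkene is methyl vinyl ether, methoxy on C8, for the 2-methoxyethyl member and cyclopentene for the cyclopentyl member.

The energies at both levels rest on the geometries optimised at B3LYP-D3(BJ)/def2-SVP; no lower barrier is named where the two lie within 1.0 kcal/mol; all barriers here are electronic energies in the gas phase; the two barriers have one kind of zero: the reactant at its lowest located minimum.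

At B3LYP-D3(BJ)/def2-SVP the calculation gives 39.4 kcal/mol for the 2-methoxyethyl member and 29.6 kcal/mol for the cyclopentyl member, a gap of 9.8 kcal/mol with the cyclopentyl member as the lower.

At ωB97M-V/def2-TZVP, the 2-methoxyethyl member has a barrier of 45.4 kcal/mol and the cyclopentyl member one of 34.9 kcal/mol; the cyclopentyl member's is the lower by 10.5 kcal/mol.

Set against B3LYP-D3(BJ)/def2-SVP, ωB97M-V/def2-TZVP moves the 2-methoxyethyl member's barrier by +6.0 kcal/mol and the cyclopentyl member's by +5.3 kcal/mol: the gap (the cyclopentyl member's barrier less the 2-methoxyethyl member's) goes from -9.8 kcal/mol to -10.5 kcal/mol and so moves by 0.7 kcal/mol.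

Among 74 counted pairs that 90 reactions of the class form, the same change of level moves a barrier by 6.0 kcal/mol in the median and a pair's gap by 0.6 kcal/mol, sizes without sign; eight of ten gaps move by 1.2 kcal/mol or less; where the gap is called at B3LYP-D3(BJ)/def2-SVP, in 55 pairs, the order holds at ωB97M-V/def2-TZVP in 45, turns in none and is too close to call in 10; this pair is one of those counted.

As for a further pair of this class, the gap at ωB97M-V/def2-TZVP is usually found within 1.2 kcal/mol of the gap at B3LYP-D3(BJ)/def2-SVP; the barriers themselves move at least twice as far: 6.0 kcal/mol in the median against 0.6 kcal/mol; what is counted is how the change of level carries through a pair, not the error of either level.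

This pair's own move of the gap, 0.7 kcal/mol, lies within the 1.2 kcal/mol of eight in ten; and the order stands: the lower barrier is the cyclopentyl member's at B3LYP-D3(BJ)/def2-SVP and at ωB97M-V/def2-TZVP.

How often such an estimate holds was counted on some computed cases of the class; for further cases it may hold less often.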